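`C[N+:1](C)([C:2]1([CH3:5])CCCC1)[O-:6]`

Two groups sit on the ring carbon C2 in `C[N+:1](C)([C:2]1([CH3:5])CCCC1)[O-:6]>>C1CC[C:2](=[CH2:5])C1.C[N:1](C)[OH:6]`: the amine oxide nitrogen N1 and the methyl carbon C5, which carries H5. The reactant `[CH3:5][C:2]1([N+:1](C)(C)[O-:6])CCCC1` has a five-membered carbon ring, and two further methyl groups stand on the nitrogen of its amine oxide group. N1 bears a formal positive charge and the oxygen O6 bound to it a formal negative charge, and these two opposite charges make the reactant neutral overall. As drawn, from left to right, this step is a Cope elimination. The product side holds methylenecyclopentane `[CH2:5]=[C:2]1CCCC1`, a hydrocarbon, and dimethylhydroxylamine `C[N:1](C)[OH:6]`, a hydroxylamine with no formal charge on any atom. Between the two sides, the C2-N1 bond breaks, and this separates the nitrogen fragment from the carbon ring. The H5-C5 bond breaks as well, and the new bond H5-O6 forms, which places on oxygen a hydrogen that the reactant holds on carbon. O6 thereby becomes a hydroxyl oxygen. The C5-C2 bond rises to a double bond, with C2 as a ring atom of the alkene and C5 as its methylene end, carrying two hydrogens where the methyl group of the reactant carries three. The formal charges on N1 and O6 are gone on the product side. The level is B3LYP-D3(BJ)/def2-SVP in the gas phase, for geometries and harmonic frequencies too; a reaction energy here is the product side's energy less the reactant side's, taken between the separate, relaxed molecules of the two sides; throughout this class one molecule becomes two; 298.15 K, every species an ideal gas at 1 atm. The electronic reaction energy of this step, 6.9 kcal/mol, becomes -10.3 kcal/mol in free energy: the correction amounts to -17.2 kcal/mol. By itself the entropy term is -14.3 kcal/mol: each of the two products has translation and rotation of its own, where the one reactant had a single share; the rest of the correction, -2.9 kcal/mol, is zero-point energy and thermal enthalpy. Over 8,144 computed steps of every class in which one molecule becomes two (up to 24 non-hydrogen atoms), the correction has a median of -15.1 kcal/mol, and four in five lie between -17.1 kcal/mol and -13.3 kcal/mol; so a step of no known class is estimated by its electronic reaction energy less 15.1 kcal/mol, with 2.0 kcal/mol as the margin. That margin comes from the steps counted, most of which lose a small molecule, and does not hold for every class: many steps that split a molecule take off about 18 kcal/mol. Set apart as this class, 66 counted steps show a median correction of -17.1 kcal/mol, with -18.4 kcal/mol to -16.2 kcal/mol for four in five; the step told here stands inside that range. To estimate the reaction energy in free energy of a further step of this class, take 17.1 kcal/mol off its electronic reaction energy and allow 1.3 kcal/mol (how far that range reaches from its median); the two margins come from how far the corrections scatter; the error of the level itself is in neither. For this step the coarser estimate is -8.2 kcal/mol, the computed value -10.3 kcal/mol: 2.1 kcal/mol away, outside the coarser rule's margin of 2.0 kcal/mol. With the class's median instead, 6.9 kcal/mol less 17.1 kcal/mol makes -10.2 kcal/mol, 0.1 kcal/mol away from the computed -10.3 kcal/mol, inside the class's margin of 1.3 kcal/mol; of the two the class's rule lands nearer.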